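The bonds to be made and broken in `CO[c:4]1nc[cH:5][n:1][n:6]1.Fc1ccc(C[C:3]#[CH:8])cc1>>CO[c:4]1nc[cH:5][cH:8][c:3]1Cc1ccc(F)cc1.[N:1]#[N:6]` are these: C4-C3 and C5-C8 form, while C4-N6 and N1-C5 break. As drawn, from left to right, this step is a Diels-Alder reaction of a triazine or pyridazine with an alkyne in which dinitrogen leaves in the same kinetic step. From the saddle point the path followed at this level leads down to the aromatic ring and dinitrogen and passes the bicyclic adduct's geometry without stopping at a minimum.

Here partner A is `CO[c:4]1nc[cH:5][n:1][n:6]1`, which bears N1, C4, C5 and N6, and partner B is `[CH:8]#[C:3]Cc1ccc(F)cc1`, which bears C3 and C8. The drawn structures fix the surroundings of each reacting atom. C4 carries the methoxy group and lies next to N6. C3 carries the methylene group that links it to the fluorophenyl ring. C5 and C8 each carry one hydrogen. The pair N6-N1 ends as dinitrogen, and C3-C8 ends as a bond of the product ring. Three questions follow from this drawing. Do the two new carbon-carbon bonds develop evenly, given that one joins the two substituted carbons and the other the two unsubstituted ones? Do the ring bonds to nitrogen start to give way during that approach, or only afterwards? And which partner supplies electrons?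

The saddle point has C4-C3 at 2.32 Å and C5-C8 at 2.00 Å and C4-N6 at 1.39 Å and N1-C5 at 1.40 Å at the transition state. For comparison, the two ring bonds start from C4-N6 at 1.35 Å at the reactant end of the path and N1-C5 at 1.34 Å. To say how far each bond has travelled, a convention is needed: charges are IAO charges and bond orders are Wiberg bond orders in the IAO basis, at B3LYP-D3(BJ)/def2-SVP. For the new bonds, C4-C3 has made 21% of its change in bond order at the transition state, and C5-C8 has made 32% of its change in bond order. For the ring bonds, C4-N6 has made 12% of its change in bond order, and N1-C5 has made 18% of its change in bond order. The pair destined for dinitrogen and the alkyne bond appear in the same structure, with a bond order of 1.64 for N6-N1 and a bond order of 2.41 for C3-C8.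

Where does this structure lie between the two ends? In the calculation the saddle point is early, and the four forming and breaking bonds have made 20% of their change in bond order on average at the transition state. As for the sequence, along the path C5-C8 changes before C4-N6, and along the path C4-C3 changes before N1-C5. Along the path N1-C5 and C4-N6 change together. The path runs in two stages through a single transition state, with no minimum between them.

Which partner supplies electrons? Partner B has given up 0.04 e of charge at the transition state. Turning to energies, unless the sentence names something else, read every energy as electronic energy at ωB97M-V/def2-TZVP on geometries from B3LYP-D3(BJ)/def2-SVP in the gas phase and every barrier as measured from the separated molecules. On the orbital side, the gap from the HOMO of partner A to the LUMO of partner B at B3LYP-D3(BJ)/def2-SVP, 5.8 eV, is larger than the gap from the HOMO of partner B to the LUMO of partner A at B3LYP-D3(BJ)/def2-SVP, 4.6 eV.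

What does it cost to bend each partner into shape? The electronic distortion energy of partner B at B3LYP-D3(BJ)/def2-SVP in the gas phase, 14.0 kcal/mol, is smaller than that of partner A, 23.5 kcal/mol. Against that cost stands an electronic interaction energy of -18.0 kcal/mol between the two distorted partners at the transition state at B3LYP-D3(BJ)/def2-SVP in the gas phase.

How high is the climb, then? The calculation gives a barrier that comes to 24.2 kcal/mol above the separated molecules, in electronic energy at ωB97M-V/def2-TZVP//B3LYP-D3(BJ)/def2-SVP in the gas phase. And where does the step end? It closes with a reaction energy that comes to -100.9 kcal/mol between the separate, relaxed molecules of the two sides, in electronic energy at ωB97M-V/def2-TZVP//B3LYP-D3(BJ)/def2-SVP in the gas phase.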